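`C[C:6](N)=[C:4](C)C.C[C:3](N)=[O:1]`

Both reactions start from the acetamide `C[C:3](N)=[O:1]`, in which C3 carries a methyl group and an amino group and holds O1 by a double bond. Its partner is an alkene with a double bond between C4 and C6. C4 carries two methyl groups in both members, and C6 carries an amino group and one other group. That other group is a methyl group in the alkene `C[C:4](C)=[C:6](C)N` and a hydrogen in the alkene `CC(C)=CN`.

What happens to these atoms? C3-C6 forms and O1-C4 forms, C6-C4 drops to a single bond, and C3-O1 drops to a single bond. A four-membered ring with one oxygen closes. The group that varies sits on C6, an atom that gains a bond.

What should that one methyl group do? The forecaster reasoned that C3-C6 would join two fully substituted carbons inside a four-membered ring in the methyl member. It thought that building such a bond would carry a real cost. The forecaster expected the methyl group to add some electron density to C6, which by itself would help the attack on C3, but that premise is probably mistaken, since a methyl group on C6 pushes π density mainly onto C4, the nucleophilic carbon of this enamine. The forecaster judged that this extra donation would change little, since the amino group would already be pushing on the alkene. The forecaster expected the hydrogen member to have the lower barrier, and it guessed a size for the gap.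

Energies are given in electronic energy at ωB97M-V/def2-TZVP//B3LYP-D3(BJ)/def2-SVP in the gas phase, unless something else is named, and a barrier is counted from the complex of the two partners. The blind forecast that the hydrogen member would have the lower barrier holds: the barrier in electronic energy above the complex of the two partners at ωB97M-V/def2-TZVP//B3LYP-D3(BJ)/def2-SVP in the gas phase for the methyl member, 65.6 kcal/mol, is higher than that for the hydrogen member, 62.7 kcal/mol. In the calculation, the barrier in electronic energy above the complex of the two partners at ωB97M-V/def2-TZVP//B3LYP-D3(BJ)/def2-SVP in the gas phase of the methyl member lies 2.9 kcal/mol above that of the hydrogen member. On the size of that gap, the blind forecast of 4.0 kcal/mol for the gap by which the hydrogen member would lie below the other, both barriers taken in electronic energy above the complex of the two partners at ωB97M-V/def2-TZVP//B3LYP-D3(BJ)/def2-SVP in the gas phase, came out 1.1 kcal/mol too large, which counts as a hit.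

What do the two transition states look like? In each, the reacting atoms form a ring of four atoms. The bond to ask about next is C3-C6, at the atom with the varied group, and then O1-C4. How far has each come? Here by bond order is meant the Wiberg bond order in the IAO basis, at B3LYP-D3(BJ)/def2-SVP. The two members are about the same in the mean share of their change in bond order that the two forming bonds have made, the share of its change in bond order that C3-C6 has made and the share of its change in bond order that O1-C4 has made, all at the transition state.

How far along the path do the transition states stand? The transition state is early in both members.

How evenly do the two forming bonds change? The methyl member shows a synchronicity of 0.86 at the transition state of the methyl member, and the hydrogen member shows a synchronicity of 0.81 at the transition state of the hydrogen member.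

Where does the step end? The reaction energy in electronic energy between the minima at the two ends of the path at ωB97M-V/def2-TZVP//B3LYP-D3(BJ)/def2-SVP in the gas phase for the hydrogen member, 8.2 kcal/mol, and that for the methyl member, 8.5 kcal/mol, are about the same.

What barriers does the method of the geometries give by itself? The methyl member has a 65.1 kcal/mol barrier in electronic energy above the complex of the two partners at B3LYP-D3(BJ)/def2-SVP in the gas phase for the methyl member. The hydrogen member has a 63.6 kcal/mol barrier in electronic energy above the complex of the two partners at B3LYP-D3(BJ)/def2-SVP in the gas phase for the hydrogen member.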